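Notes to self on a pair of ring closures. The allene partner is the same in both, `C=[C:9]=[C:3](C)C`: C3 carries two methyl groups, C9 is the central allene carbon, and an unlabelled methylene end sits on the other side of C9. The carbonyl partner is what varies. In the amino member it is `N[C:6](=[O:1])O`, in the hydrogen member `[O:1]=[CH:6]O`. In both, C6 is double-bonded to O1 and bears a hydroxyl group; the remaining position on C6 holds an amino group or a hydrogen. The varied group therefore sits directly on an atom that gains a bond.

As drawn, for the amino member: `N[C:6](O)=[O:1].C=[C:9]=[C:3](C)C>>C=[C:9]1[C:6](N)(O)[O:1][C:3]1(C)C`. C9-C6 forms and C3-O1 forms. C3-C9 drops to a single bond, and C6-O1 drops to a single bond. The product is one molecule with a four-membered ring that holds one oxygen, and the methylene end stays outside that ring. The reacting atoms form a ring of four atoms at the transition state.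

What would one say from the structures alone? The forecaster pictured electron density flowing from the allene into the carbonyl carbon. It reasoned that a hydrogen on C6 would leave that carbon electrophilic. The forecaster argued that the nitrogen lone pair would delocalise into the carbonyl and stabilise the reactant. It thought that bending C6 out of planarity would break this delocalisation, a cost that the hydrogen member would be spared. The forecaster assumed that the size of the amino group would add a lesser contribution. It therefore expected the hydrogen member to have the lower barrier.

Convention for the energies: what follows is electronic energy at B3LYP-D3/TZVP in the gas phase wherever nothing else is named, with each barrier counted from the separate reactants, each as the data set optimised it on its own. The energies are the RGD1 data set's own, at B3LYP-D3/TZVP; the set assigned each saddle point to its reaction with a trained classifier and reports no path followed from any of them at a DFT level; bond orders and charges are ours, at B3LYP-D3(BJ)/def2-SVP on the data set's geometries. On which member lies below: the blind forecast that the hydrogen member would have the lower barrier holds: the barrier in electronic energy at B3LYP-D3/TZVP in the gas phase (above the separate reactants, each as the data set optimised it on its own) for the amino member, 48.9 kcal/mol, is higher than that for the hydrogen member, 43.1 kcal/mol. The blind forecast of 6.0 kcal/mol for the gap by which the hydrogen member would lie below the other, both barriers taken in electronic energy at B3LYP-D3/TZVP in the gas phase (above the separate reactants, each as the data set optimised it on its own), came out 0.2 kcal/mol too large, which counts as a hit. As computed, the barrier in electronic energy at B3LYP-D3/TZVP in the gas phase (above the separate reactants, each as the data set optimised it on its own) of the amino member lies 5.8 kcal/mol above that of the hydrogen member.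

Now the two saddle points, side by side. For the terms used below, by bond order is meant the Wiberg bond order in the IAO basis, by charge the IAO charge, at B3LYP-D3(BJ)/def2-SVP on the data set's geometries. The group stands on C6. The bond to ask about at once is C9-C6, and here the two members are about the same in the C9-C6 distance and the charge on C9, all at the transition state. Within each member the two new bonds can be compared: at the transition state of the amino member, C9-C6 is further along than C3-O1, and C9-C6 is further along than C3-O1 at the transition state of the hydrogen member. On position, the transition state is central in both members.

Next the charges on the reacting atoms, beginning with the substituted carbon: the charge on C6 at the transition state of the amino member, 0.53 e, is more positive than that at the transition state of the hydrogen member, 0.34 e. For its oxygen neighbour, the charge on O1 at the transition state of the amino member, -0.69 e, is more negative than that at the transition state of the hydrogen member, -0.65 e. At the dimethyl end of the allene, the charge on C3 at the transition state of the amino member, 0.30 e, is more positive than that at the transition state of the hydrogen member, 0.26 e.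

For the two sides of the step, the reaction energy in electronic energy at B3LYP-D3/TZVP in the gas phase (between the molecules of the two sides, each as the data set optimised it on its own) for the amino member, 2.7 kcal/mol, is higher than that for the hydrogen member, -2.8 kcal/mol.

That leaves the other new bond. The optimised structures show that C3-O1 at the transition state of the amino member, 2.46 Å, is longer than that bond at the transition state of the hydrogen member, 2.38 Å. Does the C3-O1 distance at the transition state go along with the barrier in this pair?

In this pair the lower barrier in electronic energy at B3LYP-D3/TZVP in the gas phase goes with the shorter C3-O1 distance at the transition state.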